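Question: for the step `CC[C@@:1]1(C(F)F)[CH2:6][C:2](=O)[O:8]1>>CC[C:1](C(F)F)=[O:8].O=[C:2]=[CH2:6]`, which bonds change, how does the energy run along the path, and how high is the barrier that the step must cross?

Answer. C1 carries an ethyl group and a difluoromethyl group, and it bears no hydrogen. Its two remaining bonds go to the ring atoms O8 and C6. C6 is the ring methylene and stands between C1 and C2. C2 is the carbonyl carbon of the lactone: it carries the exocyclic carbonyl oxygen and is bonded to C6 and to the ring oxygen O8. O8 links C2 back to C1. The reactant therefore holds a four-membered ring, and both substituents sit on the same ring carbon. C1 is a stereocentre as drawn, and it is no longer one in `CCC(=O)C(F)F`.

Reading across the arrow, C6-C1 breaks and O8-C2 breaks. C6-C2 rises to a double bond, and C1-O8 rises to a double bond. The exocyclic oxygen stays on C2. C2 ends as the central carbon of the ketene `[CH2:6]=[C:2]=O`, with C6 as its methylene end. C1 keeps its ethyl and difluoromethyl groups and ends as the carbonyl carbon of `CC[C:1](=[O:8])C(F)F`, with O8 as its oxygen. The two products share out every atom of the reactant.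

As drawn, from left to right, this step is a [2+2] cycloreversion of a beta-lactone to a ketene and a carbonyl compound.

The forecaster reasoned that C6-C1 should be the weaker ring bond, at the fully substituted carbon. It expected the cleavage of C6-C1 to let C1 take on carbonyl character with O8 and to let C6 build up the ketene. It reasoned that the ester group would strengthen O8-C2 and make it the harder bond to stretch. The forecaster argued that in the reverse direction O8 would be the first atom to bond to C2. It concluded that C6-C1 would lengthen first and that O8-C2 would follow. It pictured one concerted event with a single transition state and no discrete intermediate. The forecaster thought the step strongly uphill, so it expected a late transition state with both ring bonds extended and both fragments largely formed. It thought the difluoromethyl group would offer little help at C1. It guessed a value for the barrier as well.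

Now to the calculation. For every energy from here on, the level is B3LYP-D3(BJ)/def2-SVP in the gas phase and the energies are given in electronic energy, unless something else is named; a barrier is counted from the minimum at the reactant end of the path. Bond orders are Wiberg bond orders in the IAO basis.

What shape does the energy profile have? The blind forecast that the path would run in one stage holds: the path has a single stage.

The two lengths to read along this path are those of the breaking ring bonds, C6-C1 and O8-C2. The first point to inspect lies on the climb. 51% into the stretch of the path in which the bonds change, the electronic energy at B3LYP-D3(BJ)/def2-SVP in the gas phase stands at 53.3 kcal/mol above the minimum at the reactant end of the path; C6-C1 is 2.12 Å long (bond order 0.51), O8-C2 is 1.74 Å long (0.54).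

Where does the transition state lie? The transition state comes at 60% of the stretch of the path in which the bonds change. What do the two ring bonds look like at that spot? 60% into the stretch of the path in which the bonds change, the electronic energy at B3LYP-D3(BJ)/def2-SVP in the gas phase stands at 55.4 kcal/mol above the minimum at the reactant end of the path; C6-C1 is 2.21 Å long (bond order 0.35), O8-C2 is 1.85 Å long (0.39).

How high is the summit? The step has to cross a barrier of 55.4 kcal/mol in electronic energy above the minimum at the reactant end of the path at B3LYP-D3(BJ)/def2-SVP in the gas phase; beside it stands a barrier of 59.1 kcal/mol in electronic energy above the minimum at the reactant end of the path at ωB97M-V/def2-TZVP//B3LYP-D3(BJ)/def2-SVP in the gas phase. As for the height, the blind forecast of 52.0 kcal/mol for the barrier in electronic energy above the minimum at the reactant end of the path at B3LYP-D3(BJ)/def2-SVP in the gas phase came out 3.4 kcal/mol too low. The blind forecast that the transition state would be late holds: judged by how far the bond changes have come, the transition state is late.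

Do the two ring bonds change one after the other or in the same stretch? C6-C1 reaches half of its change at 52% of the stretch of the path in which the bonds change, and O8-C2 reaches half of its change at 52% of that stretch. At the transition state, C6-C1 and O8-C2 are about equally far along. On the sequence, the blind forecast that C6-C1 would change before O8-C2 along the path stays open: the calculation does not settle it.

The final point to inspect lies on the descent from the transition state, with the same two ring bonds in view. 98% into the stretch of the path in which the bonds change, the electronic energy at B3LYP-D3(BJ)/def2-SVP in the gas phase stands at 42.5 kcal/mol above the minimum at the reactant end of the path; C6-C1 is 2.54 Å long (bond order 0.06), O8-C2 is 2.27 Å long (0.07). At 98% of that stretch the path is not yet at its end: the energy there lies 15.5 kcal/mol above the minimum at the product end of the path. The step has a reaction energy in electronic energy between the minima at the two ends of the path at B3LYP-D3(BJ)/def2-SVP in the gas phase that comes to 27.0 kcal/mol.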